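Which bonds have to be made and broken in `Clc1ccccc1[N:1]=[N+:4]=[N-:9].CS(=O)(=O)[C:6]#[N:3]>>CS(=O)(=O)[c:6]1[n:1](-c2ccccc2Cl)[n:4][n:9][n:3]1`? Two bonds form, N1-C6 and N9-N3. No bond has to break outright. C6-N3 is a triple bond on the left and a ring bond on the right, and N4-N9 stands in the azide chain on the left and in the ring on the right. The chlorophenyl group stands on N1 and the methylsulfonyl group on C6. The product carries a five-membered ring of four nitrogens and one carbon. The step drawn here, read from left to right, is a 1,3-dipolar cycloaddition of an organic azide to a nitrile.

The saddle point and the minima on both sides were optimised at B3LYP-D3(BJ)/def2-SVP, and every other level you meet today is a single point on those geometries. So what is open? How high is the barrier, what is the reaction energy, and how far do these numbers differ from level to level?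

Unless something else is named, an energy here is an electronic energy at B3LYP-D3(BJ)/def2-SVP in the gas phase, and a barrier is counted from the separated molecules. Start where the geometries were found. The calculation gives a barrier of 7.1 kcal/mol in electronic energy above the separated molecules at B3LYP-D3(BJ)/def2-SVP in the gas phase. For the two sides of the step you get a reaction energy in electronic energy between the separate, relaxed molecules of the two sides at B3LYP-D3(BJ)/def2-SVP in the gas phase that comes to -38.3 kcal/mol.

Now go one basis set after another, starting from ωB97X-D/def2-SVP. The step comes out with a barrier of 11.4 kcal/mol in electronic energy above the separated molecules at ωB97X-D/def2-SVP//B3LYP-D3(BJ)/def2-SVP in the gas phase and a reaction energy in electronic energy between the separate, relaxed molecules of the two sides at ωB97X-D/def2-SVP//B3LYP-D3(BJ)/def2-SVP in the gas phase that comes to -44.0 kcal/mol. What is the shift? Set against B3LYP-D3(BJ)/def2-SVP, ωB97X-D/def2-SVP//B3LYP-D3(BJ)/def2-SVP raises the barrier, counted from the separated molecules, by 4.3 kcal/mol, both in electronic energy in the gas phase.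

Take the next basis set, and you find a barrier of 12.4 kcal/mol in electronic energy above the separated molecules at ωB97X-D/6-311+G(d,p)//B3LYP-D3(BJ)/def2-SVP in the gas phase and a reaction energy in electronic energy between the separate, relaxed molecules of the two sides at ωB97X-D/6-311+G(d,p)//B3LYP-D3(BJ)/def2-SVP in the gas phase that comes to -41.0 kcal/mol. And the shift here? Set against B3LYP-D3(BJ)/def2-SVP, ωB97X-D/6-311+G(d,p)//B3LYP-D3(BJ)/def2-SVP raises the barrier, counted from the separated molecules, by 5.3 kcal/mol, both in electronic energy in the gas phase.

The third basis set brings a barrier of 17.3 kcal/mol in electronic energy above the separated molecules at ωB97X-D/def2-TZVP//B3LYP-D3(BJ)/def2-SVP in the gas phase and a reaction energy in electronic energy between the separate, relaxed molecules of the two sides at ωB97X-D/def2-TZVP//B3LYP-D3(BJ)/def2-SVP in the gas phase that comes to -37.3 kcal/mol. Once more, the shift: set against B3LYP-D3(BJ)/def2-SVP, ωB97X-D/def2-TZVP//B3LYP-D3(BJ)/def2-SVP raises the barrier, counted from the separated molecules, by 10.2 kcal/mol, both in electronic energy in the gas phase.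

Two levels remain, each with a functional of its own. Take PBE0-D3(BJ)/def2-TZVP now. The step has a barrier of 12.1 kcal/mol in electronic energy above the separated molecules at PBE0-D3(BJ)/def2-TZVP//B3LYP-D3(BJ)/def2-SVP in the gas phase and a reaction energy in electronic energy between the separate, relaxed molecules of the two sides at PBE0-D3(BJ)/def2-TZVP//B3LYP-D3(BJ)/def2-SVP in the gas phase that comes to -41.7 kcal/mol. Its shift? Set against B3LYP-D3(BJ)/def2-SVP, PBE0-D3(BJ)/def2-TZVP//B3LYP-D3(BJ)/def2-SVP raises the barrier, counted from the separated molecules, by 5.0 kcal/mol, both in electronic energy in the gas phase.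

That leaves M06-2X/def2-TZVP. You read off a barrier of 16.7 kcal/mol in electronic energy above the separated molecules at M06-2X/def2-TZVP//B3LYP-D3(BJ)/def2-SVP in the gas phase and a reaction energy in electronic energy between the separate, relaxed molecules of the two sides at M06-2X/def2-TZVP//B3LYP-D3(BJ)/def2-SVP in the gas phase that comes to -35.3 kcal/mol. And the shift? Set against B3LYP-D3(BJ)/def2-SVP, M06-2X/def2-TZVP//B3LYP-D3(BJ)/def2-SVP raises the barrier, counted from the separated molecules, by 9.6 kcal/mol, both in electronic energy in the gas phase.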